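The azide `N#CCN=[N+]=[N-]` carries a cyanomethyl group on one end of its chain of three nitrogen atoms. With labels it reads `N#CC[N:4]=[N+:1]=[N-:7]`: N4 is the nitrogen bonded to the methylene carbon, N1 is the central nitrogen with the formal positive charge, and N7 is the terminal nitrogen with the formal negative charge. The alkyne `CC#CC=O`, with labels `C[C:8]#[C:2]C=O`, has two different ends. C8 bears a methyl group, and C2 bears the aldehyde group. The product `C[c:8]1[n:7][n:1][n:4](CC#N)[c:2]1C=O` is a ring of five atoms, made of the three nitrogen atoms and the two former alkyne carbons.

Reading the ring against the two reactants gives the list of changes. N4-C2 forms, so the substituted nitrogen ends up beside the carbon that holds the aldehyde group. N7-C8 forms, so the terminal nitrogen ends up beside the carbon that holds the methyl group. N4, N1 and N7 stay linked in the order in which they began, and the triple bond of the alkyne becomes a bond of the ring. The formal charges on N1 and N7 are gone in the drawn product.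

The drawings leave three things open. Do the two new bonds close one by one or as a pair? Where on the path does the transition state lie? How high is the barrier?

Two conventions are needed for what comes next. For the description of bonding, by bond order is meant the Wiberg bond order in the IAO basis, by charge the IAO charge. For the energies, unless something else is named, an energy here is an electronic energy at B3LYP-D3(BJ)/def2-SVP in the gas phase, and a barrier is counted from the complex of the two partners.

The path is followed from the reactant end, and the quantities to watch are the two separations between the partners, nitrogen to carbon at each end of the azide. Near the start of the bond-changing stretch the computed path has this point: at 1% of the stretch of the path in which the bonds change the electronic energy at B3LYP-D3(BJ)/def2-SVP in the gas phase is 14.6 kcal/mol above the complex of the two partners, with N4-C2 at 2.44 Å (bond order 0.07), N7-C8 at 2.60 Å (0.06).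

The next place to look is the top of the energy profile, again with attention to both contacts and their bond orders. In the calculation, at 31% of that stretch the energy is 21.1 kcal/mol, with N4-C2 at 2.16 Å (bond order 0.27), N7-C8 at 2.22 Å (0.28).

How far have the two bonds come relative to each other at this point? According to the computed bond orders, at the transition state, N4-C2 and N7-C8 are about equally far along. What does the position of the saddle point say about its character? Here judged by how far the bond changes have come, the transition state is early.

The question of sequence concerns the whole path and is settled by following both bond orders to the product end. The analysis finds that along the path N4-C2 and N7-C8 change together.

The height of the climb remains. The geometry level yields a barrier of 21.1 kcal/mol in electronic energy above the complex of the two partners at B3LYP-D3(BJ)/def2-SVP in the gas phase. A single-point energy on the same geometries yields a barrier of 24.1 kcal/mol in electronic energy above the complex of the two partners at ωB97M-V/def2-TZVP//B3LYP-D3(BJ)/def2-SVP in the gas phase.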